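Which bonds form and which break in the two reactions below, and what climb does the calculation give for each of them on the way from reactant to product?

The first reaction is `[H]/N=[C:12]([C:5](=O)O)/[C:4](C)=[CH:13]\C>>C[CH:13]([C:5](=O)O)[C:4](C)=[C:12]=N`. Here C5-C13 forms and C5-C12 breaks. Two bonds of the carbon chain change their order too: C12-C4 rises to a double bond, and C4-C13 drops to a single bond. The reactant is an open chain without any ring. C12 carries a carboxylic acid group through C5, and it carries a nitrogen through a double bond; that nitrogen bears one hydrogen. This unit is an imine. C4 bears a methyl group and a double bond to C13, and C13 bears one hydrogen and a methyl group of its own. Read along the atoms, the carbon-nitrogen double bond and the carbon-carbon double bond stand on either side of C12-C4, which is drawn single in the reactant. So the carboxylic acid group changes its place: C5 leaves C12 and ends on C13, across C4, two atoms along the chain. The group travels whole, with both of its oxygens and the hydrogen on one of them untouched. The nitrogen keeps its hydrogen, and the two methyl groups stay on C4 and C13. What stands at the end that did not stand at the start is a cumulated unit: C4, C12 and the nitrogen are linked by two consecutive double bonds. The product is a ketenimine with its hydrogen on nitrogen. C12 now bears nothing beyond those two double bonds, and C13 has become a saturated carbon with four single bonds, to its hydrogen, its methyl group, C4 and C5. At the saddle point the reacting atoms C5, C12, C4 and C13 form a ring of four atoms.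

The second reaction is `C1[C@H:14]2[CH2:3]O[CH:1]=[N:2][C@@H:6]12>>C1[CH2:14][C@H:3]2O[C@H:1]2[N:2]=[CH:6]1`. Here C14-H3 forms, C3-C1 forms, C3-H3 breaks and C14-C6 breaks. Two further bonds change their order: C1-N2 drops to a single bond, and N2-C6 rises to a double bond. The reactant holds two fused rings. Its three-membered ring is made of C14, C6 and a methylene carbon that carries no label. Its six-membered ring is made of C14, C3, the oxygen, C1, N2 and C6, and the two rings share the bond C14-C6. Going round the six-membered ring, C3 is a methylene carbon bearing H3 and one further hydrogen, the oxygen links C3 to C1, C1 bears one hydrogen and a double bond to N2, and N2 is joined to C6 by a single bond. C14 and C6 carry one hydrogen each. H3 changes its carbon: it leaves C3 and ends on C14, the neighbouring ring atom. Once C14-C6 breaks, the three-membered carbon ring is open, and the methylene carbon remains bonded to both C14 and C6. Once C3-C1 forms, C3, the oxygen and C1 make up a new three-membered ring. The oxygen keeps both of its bonds throughout. So the product again has two fused rings, but different ones. Its six-membered ring is made of the methylene carbon, C14, C3, C1, N2 and C6, with nitrogen as its one atom other than carbon, and it shares C3-C1 with the ring that holds the oxygen. C14 has become a methylene carbon bearing the former H3 and the hydrogen it already had. C3 and C1 carry one hydrogen each, and C6 carries one hydrogen and the double bond to N2. At the saddle point the reacting atoms H3, C14, C6, N2, C1 and C3 form a ring of six atoms.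

Both drawings show one molecule going to one molecule, and both move something from one atom to another, with a double bond shifting its place on the way: a whole carboxylic acid group in the first reaction, a single hydrogen in the second reaction. The first reaction has one bond that forms and one that breaks; the second reaction has two of each. Each has two further bonds that change their order. The first reaction starts and ends as an open chain, and the second reaction starts and ends with two fused rings. The first molecule carries methyl groups and an acid group, and the second molecule carries neither. Held next to each other as drawn, one or more of the bonds that form or break in the second reaction end at a hydrogen atom, in the first reaction none does; both start from one molecule and end as one; the two are paired because their electronic barriers lie within 5.0 kcal/mol, their heavy atoms within three, they share no molecule and are not of one class.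

The level is ωB97M-V/def2-TZVP on geometries from B3LYP-D3(BJ)/def2-SVP in the gas phase throughout; each barrier is counted from the minimum at the reactant end of the path. A frequency calculation at B3LYP-D3(BJ)/def2-SVP gives the zero-point and thermal terms; the temperature is 298.15 K.

The first reaction's barrier in kcal/mol: electronic energy 84.9; with zero-point energy 81.6; enthalpy 81.8; free energy (harmonic, 1 atm) 81.7; free energy (low modes after Grimme, 1 M) 81.5.

The second reaction's barrier in kcal/mol: electronic energy 83.9; with zero-point energy 79.1; enthalpy 79.1; free energy (harmonic, 1 atm) 79.3; free energy (low modes after Grimme, 1 M) 79.3.

From 1 atm to 1 M neither free-energy barrier moves: in each reaction one species becomes one saddle point. The low modes' treatment after Grimme moves the first reaction's barrier by -0.2 and the second's by 0.0 kcal/mol in the last step, apart from the standard state.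

In electronic energy the two barriers lie within 1.0 kcal/mol of each other; in free energy (low modes after Grimme, 1 M) the first reaction's is the higher by 2.2 kcal/mol. Zero-point energy gives +1.5, the step to enthalpy +0.2, the step to free energy -0.3 and the last step -0.2 kcal/mol to the first reaction's barrier less the second's: in sum +1.2 kcal/mol, from +1.0 kcal/mol in electronic energy to +2.2 kcal/mol in free energy (low modes after Grimme, 1 M); a plus raises the first reaction's barrier against the second's. No other step moves the gap as far as zero-point energy does; in 74 of every 100 pairs of this kind (a hydrogen at the changing bonds in one reaction alone; both from one molecule to one) drawn as this one is, computed alike, in which one step leads at all, the same step leads. Adding zero-point energy moves the second reaction's barrier by -4.8 and the first reaction's by -3.3 kcal/mol: the second reaction's step is the lower by 1.5 kcal/mol.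

C3-H3 joins H3 to C3, the methylene carbon between C14 and the oxygen in the second reaction's reactant. Counting bonds to hydrogen off the drawings, the first reaction has nine modes above 2,500 cm-1 in the reactant and nine at the saddle point; the second has seven and six; in both the first count equals the number of bonds to hydrogen atoms; in the second reaction one bond to hydrogen breaks, C3-H3, and one such mode is missing at the saddle point; in the first reaction none breaks and none is missing. Across the carboxylic acid chain and the fused rings, with stretches of bonds to hydrogen on one side and everything else on the other, the modes above 2,500 cm-1 move the first reaction's barrier by 0.0 and the second's by -4.3 kcal/mol: the second reaction's part is the lower by 4.3 kcal/mol; all other modes together move the first's by -3.3 and the second's by -0.5 kcal/mol. Back at the two drawings, with a hydrogen moving in the second reaction, in this pair, as in 79 of 100 of its kind, the lower zero-point step is that of the reaction with a hydrogen among the atoms whose bonds form or break; here every pair of the kind is counted, whichever step leads, and only the two zero-point steps are compared. Stretches of bonds to hydrogen make up the modes above 2,500 cm-1; the second reaction's saddle point has one such stretch fewer than the reactant, that of the bond to hydrogen that breaks, and that stretch's zero-point energy comes off the barrier; of the 4.3 kcal/mol that the modes above 2,500 cm-1 put between the two zero-point steps, all other modes together take back 2.8 kcal/mol.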